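The two reacting ends looked unlike to the forecaster at first sight. The step as drawn runs `CC/[C:1](C)=[S+:7]/[O-:8].c1coc([C:9]#[CH:2])n1>>CC[C@:1]1(C)[S:7][O:8][CH:2]=[C:9]1c1ncco1`. The step drawn here, read from left to right, is a 1,3-dipolar cycloaddition of a sulfine (a thiocarbonyl oxide) to an alkyne. Partner A is `CC/[C:1](C)=[S+:7]/[O-:8]`, which bears C1, S7 and O8, and partner B is `[CH:2]#[C:9]c1ncco1`, which bears C2 and C9.

What can be read off before any calculation? Two bonds form, C1-C9 and O8-C2, and they close a ring of five atoms. C1 carries an ethyl and a methyl group, C9 bears the oxazole ring, and C2 carries a hydrogen.

What has to be known, then? The forecaster reasoned that C1 had to become a quaternary centre beside the substituted alkyne carbon. It expected C1-C9 to be the longer and less developed bond at the transition state. The forecaster reasoned that the oxygen end was small and the terminal carbon C2 open. It thought C2 the more electrophilic end because the oxazole ring should draw electron density through conjugation. O8-C2 was thought to be the more advanced bond.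

And the height of the barrier? The forecaster argued that a linear alkyne would have to bend. It reasoned that the sulfine would give up its conjugation and build a quaternary carbon against two alkyl groups. It judged that the oxazole would offer limited electronic help, and it drew its figure from these costs. The forecaster pictured a clearly bent alkyne and a distorted dipole while the forming bonds were still long. It concluded that the transition state would be central.

What does the optimised saddle point look like? At the carbon end it has a C1-C9 distance of 2.47 Å at the transition state. The forecast of 2.35 Å for C1-C9 came out 0.12 Å too short, which counts as a hit. The oxygen end comes next, with an O8-C2 distance of 1.92 Å. The forecast of 2.05 Å for O8-C2 came out 0.13 Å too long, which counts as a hit. What distances do these have to reach? The path closes with a C1-C9 distance of 1.53 Å at the product end of the path and an O8-C2 distance of 1.34 Å.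

Distances alone leave open how far each bond has come, and that needs a measure. The charges are IAO charges and the bond orders are of Wiberg's kind, in the IAO basis, at B3LYP-D3(BJ)/def2-SVP. C1-C9 has made 24% of its change in bond order at the transition state, and O8-C2 has made 36% of its change in bond order. On average the two forming bonds stand at 30% of their change in bond order. Among the old bonds, the saddle point carries a bond order of 1.36 for C1-S7, a bond order of 1.09 for S7-O8 and a bond order of 2.36 for C9-C2. Where, then, does the transition state stand on the path? The blind forecast that the transition state would be central does not hold: the transition state is early.

Does charge pass between the partners on the way there? Partner A has given up 0.10 e of charge at the transition state, and partner B has taken up 0.10 e of charge at the transition state. Which atoms show it? The path begins with O8 with a charge of -0.82 e at the reactant end of the path and arrives at O8 with a charge of -0.66 e at the transition state. On the alkyne side it begins with C9 with a charge of -0.07 e at the reactant end of the path and arrives at C9 with a charge of -0.16 e at the transition state. What of the frontier orbitals? The gap from the HOMO of partner A to the LUMO of partner B at B3LYP-D3(BJ)/def2-SVP, 5.0 eV, and the gap from the HOMO of partner B to the LUMO of partner A at B3LYP-D3(BJ)/def2-SVP, 5.1 eV, are about the same.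

Energies remain to be asked about. What follows is electronic energy at ωB97M-V/def2-TZVP on geometries from B3LYP-D3(BJ)/def2-SVP in the gas phase wherever nothing else is named, with each barrier counted from the complex of the two partners. What do the partners pay for their shapes at the saddle point? Partner A needs 13.7 kcal/mol of electronic energy to distort partner A into its transition-state shape at B3LYP-D3(BJ)/def2-SVP in the gas phase. Partner B needs 12.2 kcal/mol of electronic energy to distort partner B into its transition-state shape at B3LYP-D3(BJ)/def2-SVP in the gas phase. Against these costs stands an electronic interaction energy of -17.2 kcal/mol between the two distorted partners at the transition state at B3LYP-D3(BJ)/def2-SVP in the gas phase. Is there any stop along the way? The path has a single stage. The balance of the whole step is a reaction energy in electronic energy between the minima at the two ends of the path at ωB97M-V/def2-TZVP//B3LYP-D3(BJ)/def2-SVP in the gas phase that comes to -48.7 kcal/mol. How high is the pass itself? On the geometries optimised at B3LYP-D3(BJ)/def2-SVP, the saddle point's and those of the minima on both sides, the barrier in electronic energy above the complex of the two partners in the gas phase comes to 19.4 kcal/mol at B3LYP-D3(BJ)/def2-SVP, 22.4 kcal/mol at B3LYP/6-31G(d), 18.9 kcal/mol at B3LYP-D3(BJ)/6-31G(d), 23.4 kcal/mol at PBE0-D3(BJ)/def2-TZVP and 26.7 kcal/mol at ωB97M-V/def2-TZVP. The blind forecast of 24.0 kcal/mol for the barrier in electronic energy above the complex of the two partners at ωB97M-V/def2-TZVP//B3LYP-D3(BJ)/def2-SVP in the gas phase came out 2.7 kcal/mol too low.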